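Two ketenes meet here, with different groups on their end carbons: `O=[C:8]=[CH:4]Cl.CC(C)=[C:1]=[O:7]>>CC(C)=[C:1]1[C@@H:4](Cl)[C:8](=O)[O:7]1`. In the chlorinated ketene, C4 carries a chlorine and a hydrogen and is double-bonded to C8, and C8 is the middle carbon, with its own double bond to oxygen. In the dimethyl ketene, C1 is the middle carbon: it is double-bonded to O7 on one side and, on the other, to a carbon that carries two methyl groups.

Now the product, `CC(C)=[C:1]1[C@@H:4](Cl)[C:8](=O)[O:7]1`. It holds a four-membered ring of three carbons and one oxygen. Walk round that ring from the oxygen: O7 is joined to C1, C1 to C4, C4 to C8, and C8 back to O7. C8 still has its carbonyl oxygen, so C8 and O7 make up an ester group inside the ring. C1 still has its double bond to the carbon with the two methyl groups, and that double bond now stands outside the ring. C4 still has its chlorine and its hydrogen, and with C1 and C8 as neighbours it is now a stereocentre, drawn here as one configuration.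

The bookkeeping is short. C4-C1 forms, joining the chlorine-bearing carbon of one ketene to the middle carbon of the other. C8-O7 forms, joining the oxygen of the dimethyl ketene to the middle carbon of the chlorinated one. C4-C8 drops to a single bond, and C1-O7 drops to a single bond. Each ketene thus gives up a different double bond: the carbon-carbon one in the chlorinated ketene, the carbon-oxygen one in the dimethyl ketene. Every atom of both ketenes ends up in the product.

No structure was relaxed in a solvent: each number there rests on single points at the gas-phase geometries and is set against the gas phase; energies are electronic, at B3LYP-D3(BJ)/def2-SVP, the barrier counted from the complex of the two partners; 0.5 kcal/mol or less counts as about the same. The calculation finds a barrier of 22.2 kcal/mol in the gas phase for this ring closure. For acetonitrile, the conductor-like model lowers the barrier by 0.5 kcal/mol; SMD lowers it by 0.8 kcal/mol: the first counts as about the same as in the gas phase. For toluene, the conductor-like model lowers the barrier by 0.2 kcal/mol; SMD lowers it by 0.6 kcal/mol: the first counts as about the same as in the gas phase. Acetonitrile and toluene leave the barrier about where the other does, 0.3 kcal/mol apart, both in the conductor-like model. By charge is meant the IAO charge. The labelled atoms are the chlorine-bearing carbon C4, its neighbour C8, the middle carbon C1 and its oxygen O7, and at them C4-C1 and C8-O7 form while C4-C8 and C1-O7 drop to single bonds. The labelled atoms bear about as much charge, whatever its sign, at the transition state as at the reactant end of the path. In every 100 steps computed alike whose labelled atoms bear about as much charge, signs aside, at the transition state, acetonitrile in the conductor-like model lowers the barrier in 51, raises it in 16 and leaves it about the same in 33: this step belongs to the 33 with about the same barrier; in SMD acetonitrile lowers this step's barrier.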